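`CC(C)(C)[C:2]#[N+:6][S-:4].CS[CH:7]=[CH2:9]`

Which bonds have to be made and broken, and at which atoms, C2, N6, S4, C7 and C9? You can read them off the reaction as drawn: `CC(C)(C)[C:2]#[N+:6][S-:4].CS[CH:7]=[CH2:9]>>CS[C@@H:7]1[C:2](C(C)(C)C)=[N:6][S:4][CH2:9]1`. Two bonds form, C2-C7 and S4-C9. Does anything break outright? No: C2-N6 drops to a double bond, C7-C9 drops to a single bond, and each of those pairs of atoms stays joined.

Now take the partners one at a time. The nitrile sulfide `CC(C)(C)[C:2]#[N+:6][S-:4]` is a chain of three atoms, C2, N6 and S4, with a tert-butyl group on C2, a formal plus on N6 and a formal minus on S4. And the other partner? The vinyl sulfide `[CH2:9]=[CH:7]SC` has its double bond between C7 and C9; C7 carries the methylthio group, and C9 is the methylene end.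

Which end of the chain meets which end of the double bond? C2 joins C7, the carbon with the methylthio group, and S4 joins C9, the methylene end. What comes out is `CS[C@H:7]1[CH2:9][S:4][N:6]=[C:2]1C(C)(C)C`, a ring of five atoms, in the order C2, N6, S4, C9, C7. Count where they come from: three from the nitrile sulfide and two from the vinyl sulfide. The nitrogen and the sulfur of the chain stay bonded to each other by a single bond, as drawn on both sides. The formal charges are gone in the product. C2 keeps its tert-butyl group, and C7 keeps its hydrogen and its methylthio group and is now a stereocentre. Where does the second sulfur end up? Outside the ring, on C7, while S4 is a ring atom.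

How high is the pass between the complex of the two partners and this ring?

No structure was relaxed in a solvent: each number there rests on single points at the gas-phase geometries and is set against the gas phase; energies are electronic, at B3LYP-D3(BJ)/def2-SVP, the barrier counted from the complex of the two partners; 0.5 kcal/mol or less counts as about the same. The calculation finds a barrier of 15.2 kcal/mol in the gas phase. With the conductor-like model, acetonitrile raises the barrier by 1.8 kcal/mol; toluene raises it by 0.9 kcal/mol. With SMD, acetonitrile raises the barrier by 1.7 kcal/mol; toluene raises it by 1.0 kcal/mol. Which of the two continuum models is used, the conductor-like one or SMD, moves the barrier by no more than 0.5 kcal/mol for either solvent. Charges are IAO charges. The labelled atoms are C2, the carbon bearing the tert-butyl group; N6, the nitrogen; S4, the end sulfur of the chain; C7, the vinyl carbon bearing the methylthio group; and C9, the methylene end: at them C2-C7 and S4-C9 form, C2-N6 drops to a double bond and C7-C9 drops to a single bond. Signs aside, the labelled atoms bear about as much charge at the transition state as at the reactant end of the path. In every 100 steps computed alike whose labelled atoms bear about as much charge, signs aside, at the transition state, acetonitrile in the conductor-like model lowers the barrier in 48, raises it in 17 and leaves it about the same in 35: this step belongs to the 17 with the higher barrier; in SMD acetonitrile raises this step's barrier.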